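`N#CC/[CH:4]=[CH:7]/[CH2:3][O:6][CH:1]=[CH2:2]>>N#CC[C@@H:4]([CH2:2][CH:1]=[O:6])[CH:7]=[CH2:3]`

`C1COC(/[CH:4]=[CH:7]/[CH2:3][O:6][CH:1]=[CH2:2])O1>>C1COC([C@@H:4]([CH2:2][CH:1]=[O:6])[CH:7]=[CH2:3])O1`

The two reactions shown share their class: either one, taken from left to right as drawn, is a Claisen-type [3,3]-sigmatropic rearrangement of an allyl vinyl or allyl aryl ether, sulfide or amine.

The cyanomethyl member and the 1,3-dioxolan-2-yl member share one working core, the chain C2, C1, O6, C3, C7, C4, and the same bonds change in it. On the left-hand side of each reaction stands an ether: C2 and C1 form a vinyl end on O6, and O6 is tied to the methylene carbon C3, which carries an alkene with C7 and C4 as its two carbons. On the right-hand side stands an aldehyde that also carries a terminal alkene. The C2-C4 bond is new, and O6-C3 is gone. C1-O6 rises to a double bond, the aldehyde carbonyl, and C3-C7 rises to a double bond, the new vinyl end. C2-C1 drops to a single bond, and C7-C4 drops to a single bond.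

The one change of group is on C4. In the cyanomethyl member it is a methylene carrying a cyano group. In the 1,3-dioxolan-2-yl member it is a five-membered ring with two oxygens, joined through the ring carbon between them. On both sides, each group sits directly on C4, an atom whose bonds change. On the left-hand side C4 is an alkene carbon; on the right-hand side it is a saturated carbon holding C2, C7 and the group. The cyano carbon and the two ring oxygens are each one atom removed from C4.

The four reaction energies are electronic energies, computed at B3LYP-D3(BJ)/def2-SVP; the same structures, those optimised in the gas phase, are used in both media; a reaction energy is, for both members, the difference between the reactant and the product, each at its lowest located minimum, left-hand side subtracted from right-hand side; two reaction energies within 1.0 kcal/mol of each other are too close to call; otherwise the more negative one is named as the lower.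

The cyanomethyl member has a reaction energy of -17.5 kcal/mol in the gas phase, the 1,3-dioxolan-2-yl member one of -19.9 kcal/mol, so that the 1,3-dioxolan-2-yl member lies 2.4 kcal/mol lower.

In a conductor-like polarizable continuum model of acetonitrile the cyanomethyl member shows a reaction energy of -17.5 kcal/mol, the 1,3-dioxolan-2-yl member one of -20.3 kcal/mol; the difference comes to 2.8 kcal/mol, and the lower value belongs to the 1,3-dioxolan-2-yl member.

The difference, the 1,3-dioxolan-2-yl member's reaction energy less the cyanomethyl member's, is what a formal exchange would cost or give: the 1,3-dioxolan-2-yl member's reaction forwards together with the cyanomethyl member's backwards.

As the medium changes, the cyanomethyl member's reaction energy shifts by 0.0 kcal/mol, the 1,3-dioxolan-2-yl member's by -0.4 kcal/mol; the difference was -2.4 kcal/mol and becomes -2.8 kcal/mol: a change of 0.4 kcal/mol.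

For 1,477 pairs from 1,515 reactions of the class, by size, reaction energies shift by 1.1 kcal/mol in the median and differences change by 0.5 kcal/mol; eight in ten differences change by no more than 1.1 kcal/mol; a lower member can be named in the gas phase in 1,083 pairs: in the conductor-like model of acetonitrile the same member is lower in 952, the other in none, and the call is too close in 131; this pair is part of that count.

For one more pair from the class, the difference in the conductor-like model of acetonitrile can be put equal to the one in the gas phase, a rule that is off by 1.1 kcal/mol or less eight times out of ten; the lower member stays the lower in 952 of 1,083 pairs that can be ranked; for a single reaction energy the median shift is 1.1 kcal/mol, two times the difference's 0.5 kcal/mol or more; whether the continuum model is right in itself, these counts do not say.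

This pair's own difference changes by 0.4 kcal/mol between the two settings, within the rule's 1.1 kcal/mol; the ranking is the same both times: the 1,3-dioxolan-2-yl member lies lower in the gas phase and in the conductor-like model of acetonitrile.

How often such an estimate holds was counted on some computed cases of the class; for further cases it may hold less often.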